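Look at the ring in `C[C@H:6]1[NH:7][C:9](=O)[CH2:4]1` before anything else. It is a ring of four atoms as drawn: C6, N7, C9 and C4. What sits on them? C6 carries a methyl group and a hydrogen, N7 carries a hydrogen, C9 carries the carbonyl oxygen, and C4 is a methylene carbon. You can trace the links around: C6 is bonded to N7, N7 to C9, C9 to C4, and C4 back to C6.

Now look at the products, `C[CH:6]=[CH2:4]` and `O=[C:9]=[NH:7]`. Which bonds have to go? C4-C9 breaks and C6-N7 breaks. What stays behind in each fragment? C6-C4 rises to a double bond, which gives you the alkene with its methyl group, and N7-C9 rises to a double bond, which gives you the second fragment with the oxygen still on C9. The whole change is `C[C@H:6]1[NH:7][C:9](=O)[CH2:4]1>>C[CH:6]=[CH2:4].O=[C:9]=[NH:7]`. At the saddle point the reacting atoms form a ring of four atoms.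

You now need an energy, and an energy means nothing until you know how it is counted. Here is the convention for everything that comes next: barriers are counted from the minimum at the reactant end of the path; unless something else is named they are given in electronic energy, in the gas phase, at B3LYP-D3(BJ)/def2-SVP.

How high is the climb at the level where the geometries were optimised? For this ring opening the calculation gives a barrier in electronic energy above the minimum at the reactant end of the path at B3LYP-D3(BJ)/def2-SVP in the gas phase that comes to 49.7 kcal/mol. And where does the path end? The two fragments come out with a reaction energy in electronic energy between the minima at the two ends of the path at B3LYP-D3(BJ)/def2-SVP in the gas phase that comes to 12.9 kcal/mol.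

What happens to these numbers when you keep the structures and change the level? Take the two other levels one by one. The single points yield a barrier in electronic energy above the minimum at the reactant end of the path at M06-2X/def2-TZVP//B3LYP-D3(BJ)/def2-SVP in the gas phase that comes to 52.2 kcal/mol. Against the starting value, going from B3LYP-D3(BJ)/def2-SVP to M06-2X/def2-TZVP//B3LYP-D3(BJ)/def2-SVP, in electronic energy in the gas phase, raises the barrier, counted from the minimum at the reactant end of the path, by 2.4 kcal/mol. For the same step you also get a reaction energy in electronic energy between the minima at the two ends of the path at M06-2X/def2-TZVP//B3LYP-D3(BJ)/def2-SVP in the gas phase that comes to 11.0 kcal/mol.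

Then the third level. Here you find a barrier in electronic energy above the minimum at the reactant end of the path at ωB97M-V/def2-TZVP//B3LYP-D3(BJ)/def2-SVP in the gas phase that comes to 52.1 kcal/mol. The end of the path now carries a reaction energy in electronic energy between the minima at the two ends of the path at ωB97M-V/def2-TZVP//B3LYP-D3(BJ)/def2-SVP in the gas phase that comes to 12.4 kcal/mol. As for the shift, going from B3LYP-D3(BJ)/def2-SVP to ωB97M-V/def2-TZVP//B3LYP-D3(BJ)/def2-SVP, in electronic energy in the gas phase, raises the barrier, counted from the minimum at the reactant end of the path, by 2.4 kcal/mol.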